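`CC(=O)c1ccc([C:4]#[N+:8][C-:6](C)[CH:9]=[CH2:5])cc1`

Look at the left-hand structure with me and start at C4. What does it carry? An aryl ring with an acetyl group in the para position, and a triple bond to N8, which bears a formal positive charge. N8 is joined to C6, which bears the formal negative charge. And what sits on C6? A methyl group and a vinyl group, whose inner carbon is C9 and whose methylene end is C5. Now here is the whole step: `CC(=O)c1ccc([C:4]#[N+:8][C-:6](C)[CH:9]=[CH2:5])cc1>>CC(=O)c1ccc([C:4]2=[N:8][C:6](C)=[CH:9][CH2:5]2)cc1`. You can see that the aryl ring and the methyl group stay where they are. What changes, then? C4 and C5 are apart on the left and bonded on the right: C4-C5 forms. C9-C5 drops to a single bond, and C6-C9 rises to a double bond. C4-N8 is drawn triple on the left and double on the right. Both formal charges are gone from the right-hand structure. The product as drawn carries a five-membered ring with one nitrogen in it. The step drawn here, read from left to right, is a 1,5-electrocyclisation of a C-vinyl nitrile ylide.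

Two questions are open now. How high is the barrier, and what exactly do you mean by that number? The setting, unless another is named: electronic energy, ωB97M-V/def2-TZVP//B3LYP-D3(BJ)/def2-SVP, the gas phase, with a barrier measured from the reactant at its lowest located minimum. Take the step in that setting and you get a 9.1 kcal/mol barrier in electronic energy above the reactant at its lowest located minimum at ωB97M-V/def2-TZVP//B3LYP-D3(BJ)/def2-SVP in the gas phase.

Where does the count begin? The path has a minimum at its reactant end, and that is a starting point of its own. From that minimum you get a 7.9 kcal/mol barrier in electronic energy above the minimum at the reactant end of the path at ωB97M-V/def2-TZVP//B3LYP-D3(BJ)/def2-SVP in the gas phase.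

Now for the level of theory. What does each one give? Level after level on the same structures (the saddle point and the minima on both sides, from B3LYP-D3(BJ)/def2-SVP), the barrier in electronic energy above the reactant at its lowest located minimum in the gas phase reads 11.6 kcal/mol at B3LYP-D3(BJ)/def2-SVP, 11.4 kcal/mol at M06-2X/6-31G(d), 12.3 kcal/mol at M06-2X/def2-TZVP, 11.2 kcal/mol at ωB97X-D/def2-SVP and 9.1 kcal/mol at ωB97M-V/def2-TZVP. Take them one at a time against the level of the geometry itself. With B3LYP-D3(BJ)/def2-SVP as the reference, M06-2X/6-31G(d)//B3LYP-D3(BJ)/def2-SVP moves the barrier, counted from the reactant at its lowest located minimum, by no more than 0.2 kcal/mol, in electronic energy in the gas phase: the two values count as about the same. Next, with B3LYP-D3(BJ)/def2-SVP as the reference, M06-2X/def2-TZVP//B3LYP-D3(BJ)/def2-SVP moves the barrier, counted from the reactant at its lowest located minimum, by no more than 0.7 kcal/mol, in electronic energy in the gas phase: the two values count as about the same. And for the third, with B3LYP-D3(BJ)/def2-SVP as the reference, ωB97X-D/def2-SVP//B3LYP-D3(BJ)/def2-SVP moves the barrier, counted from the reactant at its lowest located minimum, by no more than 0.4 kcal/mol, in electronic energy in the gas phase: the two values count as about the same.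

Where does the step lead? The step shows a reaction energy of -46.0 kcal/mol in electronic energy between the minima at the two ends of the path at B3LYP-D3(BJ)/def2-SVP in the gas phase. The path closes on a reaction energy of -54.4 kcal/mol in electronic energy between the minima at the two ends of the path at ωB97M-V/def2-TZVP//B3LYP-D3(BJ)/def2-SVP in the gas phase.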